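`C[C:1](=[CH2:6])[CH2:8][S@@:9](C)=[O:4]`

The methyl group on C1 stands next to both reacting carbons of `C[C:1](=[CH2:6])[CH2:8][S@@:9](C)=[O:4]>>C[C:1]([CH2:6][O:4][S:9]C)=[CH2:8]`: C1 carries the double bond to the methylene end C6 and a single bond to the methylene carbon C8. The reactant is a sulfoxide: S9, on C8, is drawn with a defined configuration and carries a methyl group and the oxygen O4. C6 and C8 carry hydrogens and no further carbon group. In the reaction, the five atoms C6, C1, C8, S9 and O4 make up the ring of the transition state. Across that ring, C6-O4 forms and C8-S9 breaks. Within it, C6-C1 drops to a single bond, C1-C8 rises to a double bond, and S9-O4 drops to a single bond. The product is a sulfenate ester: C6 now bears O4, C8 is the new methylene end, and S9 is a divalent sulfur with no stereocentre.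

For this reaction's class there is a card (the numbers of one class's reactions, counted together), made from 32 reactions that we computed ourselves; as drawn, each is a [2,3]-sigmatropic rearrangement of an allylic sulfoxide or selenoxide (the Mislow-Evans type); these reactions all start from allyl methyl sulfoxide, an allyl methyl sulfoxide with a group on the middle carbon, an (E) group on the far end carbon or two methyl groups on the far end carbon of the allyl part, or a sulfoxide with an unsubstituted allyl group and a carbon group other than methyl on sulfur; each holds 6 to 11 non-hydrogen atoms in all. The level is ωB97M-V/def2-TZVP//B3LYP-D3(BJ)/def2-SVP in the gas phase, the energies are electronic, and a barrier counts from the minimum at the reactant end of the path. On the card the middle eight tenths of the barriers run from 23.8 kcal/mol to 28.6 kcal/mol, around a median of 25.6 kcal/mol. Tried on its own members, each left out in turn, the median of the others misses the calculated barrier by 1.6 kcal/mol on the mean; 75% of these estimates lie within two kcal/mol. The other members' median gives this reaction 25.6 kcal/mol. Computed for this reaction itself, the barrier is 27.9 kcal/mol. The range of eight in ten of the card's barriers has this one inside it. The estimate stands 2.3 kcal/mol too low, which is larger than the 1.6 kcal/mol that the card errs by on the mean. At the saddle point, the card has C6-O4 between 2.02 Å and 2.12 Å in eight of ten reactions and estimates 2.07 Å; calculated: 2.11 Å; the card has C8-S9 between 2.42 Å and 2.54 Å in eight of ten reactions and estimates 2.48 Å; calculated: 2.49 Å.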